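`c1c[c:6](C2OCCO2)[cH:5][cH:2][c:10]1[O:8][CH2:7][CH:11]=[CH2:3]`

O8 links C10 of a benzene ring to an allyl chain: C7 is the methylene carbon on O8, C11 the next carbon, and C3 the methylene end of the double bond C11-C3. C2, next to C10 in the ring, carries a hydrogen, as does its neighbour C5. C6, opposite C10, bears a dioxolane ring through the carbon between that ring's two oxygens.

As drawn, the step is `c1c[c:6](C2OCCO2)[cH:5][cH:2][c:10]1[O:8][CH2:7][CH:11]=[CH2:3]>>C1=C[C:6](C2OCCO2)=[CH:5][C@H:2]([CH2:3][CH:11]=[CH2:7])[C:10]1=[O:8]`.

As drawn, from left to right, this step is a Claisen-type [3,3]-sigmatropic rearrangement of an allyl vinyl or allyl aryl ether, sulfide or amine.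

C2-C3 forms and O8-C7 breaks. C10-O8 rises to a double bond, and C7-C11 rises to a double bond while C11-C3 drops to a single bond. In the ring, C2-C10 and C2-C5 drop to single bonds, and C5-C6 rises to a double bond. C2 ends up bearing both its hydrogen and the allyl chain.

The saddle point and the minima on both sides were optimised at B3LYP-D3(BJ)/def2-SVP in the gas phase, and every other level here is a single point on those geometries. At the saddle point, six of the eight labelled atoms form a ring, arranged roughly as in the boat form of cyclohexane, and a bond that changes lies outside it. How high is the barrier to this rearrangement, and how much do the numbers differ from level to level?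

The setting, unless another is named: electronic energy, B3LYP-D3(BJ)/def2-SVP, the gas phase, with a barrier measured from the reactant at its lowest located minimum. The calculation gives a 38.0 kcal/mol barrier in electronic energy above the reactant at its lowest located minimum at B3LYP-D3(BJ)/def2-SVP in the gas phase. The next single point yields a 39.2 kcal/mol barrier in electronic energy above the reactant at its lowest located minimum at B3LYP/6-31G(d)//B3LYP-D3(BJ)/def2-SVP in the gas phase. Another entry in the series is a 36.5 kcal/mol barrier in electronic energy above the reactant at its lowest located minimum at B3LYP-D3(BJ)/6-31G(d)//B3LYP-D3(BJ)/def2-SVP in the gas phase. The step then has a 40.0 kcal/mol barrier in electronic energy above the reactant at its lowest located minimum at PBE0-D3(BJ)/def2-TZVP//B3LYP-D3(BJ)/def2-SVP in the gas phase. The series closes with a 43.1 kcal/mol barrier in electronic energy above the reactant at its lowest located minimum at ωB97X-D/6-311+G(d,p)//B3LYP-D3(BJ)/def2-SVP in the gas phase.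

Now the reaction energies, in the same order of levels. For the step from the ether to the cyclohexadienone, the geometry's own level returns a 9.2 kcal/mol reaction energy in electronic energy between the reactant and the product, each at its lowest located minimum at B3LYP-D3(BJ)/def2-SVP in the gas phase. The single points then yield a 10.5 kcal/mol reaction energy in electronic energy between the reactant and the product, each at its lowest located minimum at B3LYP/6-31G(d)//B3LYP-D3(BJ)/def2-SVP in the gas phase. Next stands an 8.1 kcal/mol reaction energy in electronic energy between the reactant and the product, each at its lowest located minimum at B3LYP-D3(BJ)/6-31G(d)//B3LYP-D3(BJ)/def2-SVP in the gas phase. The list continues with an 8.6 kcal/mol reaction energy in electronic energy between the reactant and the product, each at its lowest located minimum at PBE0-D3(BJ)/def2-TZVP//B3LYP-D3(BJ)/def2-SVP in the gas phase. Its final entry is a 5.6 kcal/mol reaction energy in electronic energy between the reactant and the product, each at its lowest located minimum at ωB97X-D/6-311+G(d,p)//B3LYP-D3(BJ)/def2-SVP in the gas phase.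

What remains is the shift of each barrier against the level of the geometry, taken once more in the same order. To begin, set against B3LYP-D3(BJ)/def2-SVP, B3LYP/6-31G(d)//B3LYP-D3(BJ)/def2-SVP raises the barrier, counted from the reactant at its lowest located minimum, by 1.2 kcal/mol; both barriers are in electronic energy in the gas phase. For the next level in the series, set against B3LYP-D3(BJ)/def2-SVP, B3LYP-D3(BJ)/6-31G(d)//B3LYP-D3(BJ)/def2-SVP lowers the barrier, counted from the reactant at its lowest located minimum, by 1.5 kcal/mol; both barriers are in electronic energy in the gas phase. Third in the order, set against B3LYP-D3(BJ)/def2-SVP, PBE0-D3(BJ)/def2-TZVP//B3LYP-D3(BJ)/def2-SVP raises the barrier, counted from the reactant at its lowest located minimum, by 2.0 kcal/mol; both barriers are in electronic energy in the gas phase. Closing the series, set against B3LYP-D3(BJ)/def2-SVP, ωB97X-D/6-311+G(d,p)//B3LYP-D3(BJ)/def2-SVP raises the barrier, counted from the reactant at its lowest located minimum, by 5.1 kcal/mol; both barriers are in electronic energy in the gas phase.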